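A: Start with the groups in `COC/[C:3](=[N:5]\C)[C:4](C)=[N+:9]=[N-:2]>>COC[c:3]1[n:5](C)[n:2][n:9][c:4]1C`. C3 carries a methoxymethyl group and is double-bonded to N5, and N5 carries a methyl group.

B: And the neighbour of C3 on the other side?

A: That is C4, joined to C3 by a single bond as drawn. C4 carries a methyl group and the diazo unit, with the formal plus on N9 and the formal minus on the terminal N2.

B: Where does the oxygen of the methoxymethyl group stand?

A: One atom removed from C3, across a methylene, and it takes no part in the drawn change.

B: So N5, C3, C4, N9 and N2 make a row of atoms, each bonded to the next. Which atoms meet?

A: The two ends of the row. N5-N2 is the new bond, and it closes the ring. The product is a five-membered ring of two carbons and three nitrogens, a triazole.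

B: Does any connection break?

A: None does. N2 has one neighbour in the chain, N9, and two in the ring, N9 and N5. N5 goes from two neighbours to three: C3, its methyl group and N2.

B: What do the drawn bonds do along the row?

A: In a drawing of the ring with alternating bonds, N5-C3 and C4-N9 each drop to a single bond and C3-C4 gains double-bond character.

B: And the formal charges?

A: The product `COCc1c(C)nnn1C` carries none.

B: How high is the saddle point between the open chain and that ring?

A: No structure was relaxed in a solvent: each number there rests on single points at the gas-phase geometries and is set against the gas phase; energies are electronic, at B3LYP-D3(BJ)/def2-SVP, the barrier counted from the minimum at the reactant end of the path; 0.5 kcal/mol or less counts as about the same. The calculation gives the closure of the ring a barrier of 5.4 kcal/mol in the gas phase.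

B: The conductor-like model raises the barrier by 0.1 kcal/mol in acetonitrile and raises it by 0.1 kcal/mol in toluene: both count as about the same as in the gas phase.

A: SMD lowers the barrier by 0.3 kcal/mol in acetonitrile and lowers it by 0.4 kcal/mol in toluene: both count as about the same as in the gas phase.

B: The conductor-like model and SMD lie within 0.5 kcal/mol of each other in the barrier, for each solvent.

A: By charge is meant the IAO charge.

B: The labelled atoms are the imine carbon C3, its nitrogen N5, the diazo carbon C4 and the diazo nitrogens N9 and N2, and the bonds that change at them are the new N5-N2 along with C3-C4, N5-C3, C4-N9 and N9-N2.

A: Signs aside, the labelled atoms bear 0.21 e less charge at the transition state than at the reactant end of the path.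

B: In every 100 steps computed alike whose labelled atoms bear over 0.10 e less charge, signs aside, at the transition state, acetonitrile in the conductor-like model lowers the barrier in 31, raises it in 34 and leaves it about the same in 35: this step belongs to the 35 with about the same barrier; in SMD acetonitrile leaves this step's barrier about the same.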